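The bonds to keep track of in `O=[S:5]1(=O)[CH2:6][C:1](C(F)(F)F)=[CH:4][C@H:3]1c1ccccc1>>O=[S:5]=O.FC(F)(F)[C:1](=[CH2:6])/[CH:4]=[CH:3]\c1ccccc1` are these: C6-S5 and C3-S5 break, C6-C1 and C4-C3 rise to double bonds, and C1-C4 drops to a single bond. Nothing gets joined here that was apart in the reactant, so the bookkeeping is short: two bonds break, and three bonds between carbons change order.

Now the ring itself. It has five members, S5, C6, C1, C4 and C3, and its one double bond lies between C1 and C4. The sulfur S5 carries two doubly bonded oxygens, and both stay on it. C6 is a methylene group, bonded to S5 and C1. C1 carries the trifluoromethyl group. C4 carries one hydrogen. C3 carries one hydrogen and the phenyl group, links the ring back to S5, and is the one stereocentre in the molecule. S5 therefore has two different carbon neighbours: a plain methylene on one side and a phenyl-bearing carbon on the other.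

Walk round the ring with the two breaks in mind. Take S5 out, and the ring is open: the sulfur leaves with both oxygens as sulfur dioxide, and the chain C6, C1, C4, C3 stays behind with each end one bond short. C6 makes that up with a second bond to C1, and C3 with a second bond to C4. C1 and C4 each have room for one double bond, so C1-C4 drops to a single bond. No bond to hydrogen changes, and the trifluoromethyl and phenyl groups stay on their carbons.

What comes out is a diene of four carbons in a row, with a methylene end at C6. It is drawn with C1 and the phenyl group on the same side of C4-C3. In the diene C3 is no stereocentre. How high is the pass from this ring to the diene and sulfur dioxide?

Energies are electronic, at B3LYP-D3(BJ)/def2-SVP; the barrier is counted from the minimum at the reactant end of the path; each number in a solvent rests on single points at the gas-phase geometries and is set against the gas phase; 0.5 kcal/mol or less counts as about the same. For this loss of sulfur dioxide the calculation finds a barrier of 19.6 kcal/mol in the gas phase. In acetonitrile the conductor-like model raises the barrier by 1.7 kcal/mol and SMD raises it by 1.8 kcal/mol. In toluene the conductor-like model raises the barrier by 1.0 kcal/mol and SMD raises it by 0.8 kcal/mol. Of the two solvents in the conductor-like model, acetonitrile gives the higher barrier, by 0.7 kcal/mol. By charge is meant the IAO charge. As drawn, the labelled atoms are the sulfur S5 and the four ring carbons C6, C1, C4 and C3, and the bonds that change at them are C6-S5 and C3-S5, which break, C6-C1 and C4-C3, which rise to double bonds, and C1-C4, which drops to a single bond. The labelled atoms bear 0.63 e less charge, whatever its sign, at the transition state than at the reactant end of the path. In every 100 steps computed alike whose labelled atoms bear over 0.10 e less charge, signs aside, at the transition state, acetonitrile in the conductor-like model lowers the barrier in 31, raises it in 34 and leaves it about the same in 35: this step belongs to the 34 with the higher barrier; in SMD acetonitrile raises this step's barrier. With the geometries unchanged, a better level, ωB97M-V/def2-TZVP, gives this step a gas-phase barrier of 34.9 kcal/mol.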